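How high is the barrier for `c1cccc(c1-c1cnc(Cl)cc1)/[CH:3]=[N:8]/c1ccc(cc1)F.[N:2]1([C:5]2=[CH:11]CCCC2)CCC[C@H]1[C:10](=O)[OH:1]>>c1(ccccc1-c1cnc(Cl)cc1)[C@@H:3]([C@@H:11]1CCCC/[C:5]1=[N+:2]1/CCC[C@H]1[C:10](=O)[O-:1])[NH:8]c1ccc(F)cc1`, and what does its transition state look like?

Let us take it slowly, and begin with a forecaster who had only the structures. On seeing them, the forecaster thought that the enamine carbon C11 would attack the imine carbon C3, while the acid would hand its proton H1 to N8. It reasoned that this should be one concerted, asynchronous event through a cyclic arrangement. The forecaster pictured the acid holding the imine, with the reactants organised for this event. It expected the barrier to pay mainly for pyramidalising C3 and C11 and for separating charge. The forecaster argued that proton delivery would make the step feasible, since an anionic nitrogen would otherwise have to form. The enamine should be strongly donating, and C3 should stay reasonably electrophilic. From these thoughts the forecaster judged a figure for the barrier.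

The forecaster reasoned that nothing in the gas phase would ease the developing charges, and that the transition state should lie fairly late. It expected C3-C11 to be advanced but long at the saddle point. The forecaster reasoned that N8 would be more basic than a carbonyl oxygen, and that the proton must move to neutralise the charge building on N8. It expected H1-O1 to be clearly stretched, with H1 shared and sitting nearer O1 or near the midpoint.

Now read the drawing itself. Two bonds form, C3-C11 and N8-H1, and one breaks, H1-O1. C5-C11 becomes a single bond, N2-C5 becomes a double bond, and N8-C3 falls to a single bond. The product carries a formal plus charge on N2 and a formal minus charge on O1.

As drawn, the step is an addition of a proline enamine to an imine.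

The origin of both energies and geometries is the neural network potential OrbMol v2.

Throughout, the measure is gas-phase electronic energy, from the complex of the two partners.

The computation gives a barrier that comes to 15.6 kcal/mol. The blind forecast of 11.0 kcal/mol for the barrier was 4.6 kcal/mol too low. Next comes a reaction energy that comes to 1.4 kcal/mol between the path's two minima. The barrier starts from a single arrangement and conformer of the partners, and a lower one is not ruled out.

Now look at the transition state itself. Its new carbon-carbon contact shows C3-C11 at 2.27 Å in the transition structure. The forecast of 2.05 Å for C3-C11 ended up 0.22 Å too short. The product has C3-C11 measuring 1.59 Å at the product end.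

To compare the bonds, we need one more convention: GFN2-xTB supplied the Wiberg bond orders. The saddle point has C3-C11 with a bond order of 0.30 at the transition state, beside C5-C11 with a bond order of 1.39 and N2-C5 with a bond order of 1.35. On the imine side stands N8-C3 with a bond order of 1.38, and the acid group has O1-C10 with a bond order of 1.41. Around the proton we find N8-H1 with a bond order of 0.79 and H1-O1 with a bond order of 0.10.

Finally, take the lengths around H1. On the nitrogen side they are N8-H1 at 1.05 Å in the transition state and N8-H1 at 1.02 Å in the path's last minimum. The oxygen side has an H1-O1 separation of 0.98 Å at the reactant end and H1-O1 at 1.61 Å in the transition state. The forecast of 1.25 Å for H1-O1 was 0.36 Å too short. The potential imitates ωB97M-V in def2-TZVPD. The energy of the saddle point was lowered by three tenths of a kcal/mol, a shift fitted to DFT on steps of this kind. Zero-point energy is missing from the electronic energies, and a hydrogen moves in this step.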